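Put yourself where the forecaster sat. You could see the structures, the bonds that change, the level of the calculation and the medium; you could see no number from the calculation at all, neither an energy nor a distance nor a charge. Here is the step as it was drawn: `COC(=O)[C:7]#[N+:9][S-:2].CC(=O)O[C:8]1=[CH:6]CCC1>>COC(=O)[C:7]1=[N:9][S:2][C@@H:6]2CCC[C@:8]12OC(C)=O`. As drawn, from left to right, this step is a 1,3-dipolar cycloaddition of a nitrile sulfide to an alkene. Partner A is `COC(=O)[C:7]#[N+:9][S-:2]`, which bears S2, C7 and N9, and partner B is `CC(=O)O[C:8]1=[CH:6]CCC1`, which bears C6 and C8.

What can you read off the drawing? C7 carries the ester group and is triply bonded to N9, and N9 carries S2. C8 carries the acetoxy group and is doubly bonded to C6, and both of these atoms belong to a carbon ring. Two bonds form, C7-C8 and S2-C6. C7-N9 drops to a double bond, and C8-C6 drops to a single bond.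

How high should the barrier be? The forecaster reasoned that C8 would become a quaternary carbon at the ring fusion. The forecaster argued that this would raise the barrier above that of a simple terminal alkene. The forecaster also expected a cost in free energy from bringing two molecules together. And the lengths of the new bonds? The forecaster judged that the carbon-carbon contact would be the stronger, more directional one. The sulfur-carbon contact should stay long and soft. What of the look of the transition state? Partner A should be only partly bent at that point, and partner B should be only partly pyramidalized. The forecaster concluded that the transition state would be central.

Now the calculation. The path has a single stage. Start at the saddle point, and ask how far apart the reacting atoms stand there. The optimised structure has a C7-C8 distance of 2.27 Å at the transition state. The forecast of 2.20 Å for C7-C8 was 0.07 Å too short, which counts as a hit. At the sulfur end you find an S2-C6 distance of 2.69 Å. The forecast of 2.55 Å for S2-C6 was 0.14 Å too short, which counts as a hit. Go on to the product and you meet a C7-C8 distance of 1.54 Å at the product end of the path and an S2-C6 distance of 1.85 Å.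

Distances are one measure, and bond orders are another. The bond orders are of Wiberg's kind, in the IAO basis and the charges are IAO charges, at B3LYP-D3(BJ)/def2-SVP. How far have the new bonds come at the saddle point? The bond order of C7-C8 at the transition state, 0.28, and that of S2-C6, 0.28, are about the same. Within the two partners, the computed structure has a bond order of 2.13 for C7-N9 at the transition state and a bond order of 1.52 for C8-C6. Put the new bonds on a common scale, and the two forming bonds have made 29% of their change in bond order on average. So what does the transition state look like? The blind forecast that the transition state would be central does not hold: the transition state is early.

What about the charges at the reacting ends? Take S2, where the calculation has S2 with a charge of -0.01 e at the reactant end of the path and S2 with a charge of 0.07 e at the transition state. The other end of the dipole, C7, appears as C7 with a charge of 0.06 e at the reactant end of the path and C7 with a charge of 0.03 e at the transition state.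

Now for the energies. Energies are given in free energy (harmonic, 1 M) at ωB97M-V/def2-TZVP//B3LYP-D3(BJ)/def2-SVP in the gas phase, unless something else is named, and a barrier is counted from the separated molecules. What does it cost to bend each partner into its saddle-point shape? The electronic distortion energy of partner B at B3LYP-D3(BJ)/def2-SVP in the gas phase, 9.6 kcal/mol, is smaller than that of partner A, 17.2 kcal/mol. Against those costs stands an electronic interaction energy of -24.7 kcal/mol between the two distorted partners at the transition state at B3LYP-D3(BJ)/def2-SVP in the gas phase. The electronic profile shows a 2.2 kcal/mol barrier in electronic energy above the separated molecules at B3LYP-D3(BJ)/def2-SVP in the gas phase. The step as a whole comes out at a reaction energy of -44.2 kcal/mol in free energy (harmonic, 1 M) between the separate, relaxed molecules of the two sides at ωB97M-V/def2-TZVP//B3LYP-D3(BJ)/def2-SVP in the gas phase. And the height you came for? The calculation arrives at a 21.2 kcal/mol barrier in free energy (harmonic, 1 M) above the separated molecules at ωB97M-V/def2-TZVP//B3LYP-D3(BJ)/def2-SVP in the gas phase. The blind forecast of 26.0 kcal/mol for the barrier in free energy (harmonic, 1 M) above the separated molecules at ωB97M-V/def2-TZVP//B3LYP-D3(BJ)/def2-SVP in the gas phase was 4.8 kcal/mol too high.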